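`NC(=O)[CH2:8]/[CH:5]=[CH:4]\[CH:11]=[CH:10]/[CH:2]=[CH2:9]>>NC(=O)/[CH:8]=[CH:5]/[CH:4]=[CH:11]\[CH:10]=[CH:2]/[CH3:9]`

`OC[CH2:8]/[CH:5]=[CH:4]\[CH:11]=[CH:10]/[CH:2]=[CH2:9]>>OC/[CH:8]=[CH:5]/[CH:4]=[CH:11]\[CH:10]=[CH:2]/[CH3:9]`

Each of the two reactions drawn here, read from left to right, is a [1,7]-sigmatropic hydrogen shift.

The carbamoyl member and the hydroxymethyl member, drawn in that order, share an open chain of seven carbon atoms, which runs through C8, C5, C4, C11, C10, C2 and C9. In each reactant the double bonds of this chain are C5-C4, C11-C10 and C2-C9, and C9 is a methylene end. C8 is a saturated carbon that carries H8, a second hydrogen and one further group. In both reactions the H8-C9 bond forms and the H8-C8 bond breaks, in the same step, so that H8 passes from one end of the chain to the other. C8-C5, C4-C11 and C10-C2 each rise to a double bond, while C5-C4, C11-C10 and C2-C9 each drop to a single bond. The one group that is changed is the further group on C8. The carbamoyl member has a carbamoyl group there, joined through its carbonyl carbon, and the hydroxymethyl member has a hydroxymethyl group, joined through its methylene carbon. This group therefore sits directly on a reacting atom, the carbon that loses H8. Each product is an open conjugated triene with a methyl end at C9 and the group on the doubly bonded C8.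

Both members' barriers are counted from the reactant at its lowest located minimum; the kind of energy and the level stay the same throughout: electronic energy, at B3LYP-D3(BJ)/def2-SVP; no lower barrier is named where the two lie within 1.0 kcal/mol; one set of geometries, from the gas phase, serves both media.

The carbamoyl member's barrier stands at 18.9 kcal/mol and the hydroxymethyl member's at 23.3 kcal/mol in the gas phase, a gap of 4.4 kcal/mol with the carbamoyl member as the lower.

In a conductor-like polarizable continuum model of toluene the barrier is 18.9 kcal/mol for the carbamoyl member and 23.0 kcal/mol for the hydroxymethyl member: the carbamoyl member has the lower barrier, by 4.1 kcal/mol.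

The carbamoyl member's barrier moves by 0.0 kcal/mol from the gas phase to the conductor-like model of toluene, the hydroxymethyl member's by -0.3 kcal/mol; with its sign, as the hydroxymethyl member's barrier less the carbamoyl member's, the gap reads +4.4 kcal/mol and then +4.1 kcal/mol: a move of 0.3 kcal/mol.

Over 164 counted pairs, made of 66 reactions of this class, a single barrier moves by a median of 0.3 kcal/mol, the gap of a pair by a median of 0.1 kcal/mol, signs left aside; eight of ten gaps stay within 0.3 kcal/mol; among the 102 pairs with a called gap in the gas phase the order is the same in the conductor-like model of toluene for 98, the other way round for none and too close to call for 4; this pair is one of those counted.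

If a further pair of this class is in question, the gap in the gas phase stands for the gap in the conductor-like model of toluene, give or take 0.3 kcal/mol in eight cases of ten; a single barrier is another matter: its median move, 0.3 kcal/mol, is at least twice the gap's, 0.1 kcal/mol; none of these numbers says how accurate the continuum model is.

Here the gap moves by 0.3 kcal/mol, which is within the allowance of 0.3 kcal/mol; the order of the two holds, with the carbamoyl member the lower in the gas phase as in the conductor-like model of toluene.

How often such an estimate holds was counted on some computed cases of the class; for further cases it may hold less often.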